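The bonds to be made and broken go by the atom labels of the reaction as drawn: `[Cl:4][C:8][Cl:3].CC(C)(c1ccccc1)[C:1]#[CH:2]>>CC(C)(c1ccccc1)[C:1]1=[CH:2][C@:8]1([Cl:4])[Cl:3]`. The step drawn here, read from left to right, is an addition of a singlet carbene to an alkyne (a cyclopropene forms). Two bonds have to be made, C8-C2 and C8-C1, and both start from the same carbon, C8. Neither side of the drawing shows a bond that breaks outright; C2-C1 is a triple bond on the left side and a double bond on the right. On the left stand two separate molecules. The carbene is a single carbon, C8, bonded to the chlorine atoms Cl3 and Cl4 and to nothing else. The alkyne is terminal: C2 carries one hydrogen, and C1 carries a carbon that bears two methyl groups and a phenyl ring. On the right stands one molecule, whose three-membered ring consists of C1, C2 and C8. In that ring C8 has four bonds, two to the ring carbons and two to Cl3 and Cl4. C2 is the ring carbon that carries the hydrogen, and C1 is the ring carbon attached to the carbon with the methyl groups and the phenyl ring. The two levels differ in how the energy is computed, not in the structures: the geometries are those of B3LYP-D3(BJ)/def2-SVP; the comparison is of electronic energies in the gas phase; reaction energies are differences between the separate, relaxed molecules of the two sides. At M06-2X/def2-TZVP this step's reaction energy is -70.9 kcal/mol; at ωB97M-V/def2-TZVP it is -68.5 kcal/mol, a shift of +2.4 kcal/mol. Within the class, over 239 counted steps, the median shift is +2.7 kcal/mol and eight of ten fall between +1.9 kcal/mol and +3.4 kcal/mol; this step, one of those counted, lies inside that span. For a further step in this class, add 2.7 kcal/mol to the value at M06-2X/def2-TZVP, and the result estimates that step's reaction energy at ωB97M-V/def2-TZVP, usually to within 0.8 kcal/mol (how far that span reaches from its median); the margin is on the shift between the two levels alone, not on how accurate either level is. For this step the rule yields -70.9 kcal/mol plus 2.7 kcal/mol, that is -68.2 kcal/mol, where ωB97M-V/def2-TZVP gives -68.5 kcal/mol, a gap of 0.3 kcal/mol, inside the margin.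

How often such an estimate holds was counted on some computed cases of the class; for further cases it may hold less often.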